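`C=CC[N:9]=[N+:5]=[N-:1].CCOC[C:3]#[CH:2]>>C=CC[n:9]1[n:5][n:1][cH:2][c:3]1COCC`

`C=CC[N:9]=[N+:5]=[N-:1].FC(F)(F)OC[C:3]#[CH:2]>>C=CC[n:9]1[n:5][n:1][cH:2][c:3]1COC(F)(F)F`

Read from left to right, both reactions drawn here are of one class: each is a 1,3-dipolar cycloaddition of an azide to an alkyne.

The one change between the two drawings lies on the alkyne partner: the ethoxy member carries an ethoxy group where the trifluoromethoxy member carries a trifluoromethoxy group. The azide partner is the same molecule in both, allyl azide. Its three nitrogens form a chain: N9 is bonded to the allyl carbon, N5 stands in the middle with a formal plus charge, and N1 stands at the end with a formal minus charge. The alkyne partner in each member is a propargyl ether. C2 is the alkyne end and holds a hydrogen, while C3 is the inner alkyne carbon and is bonded to a methylene carbon. The ether oxygen of the changed group sits on that methylene, so one carbon separates the group from C3. In both reactions two new bonds form, N9-C3 and N1-C2, and no bond breaks as drawn. Each product is a triazole with a five-membered ring. Its ring runs N9, N5, N1, C2, C3 and back to N9. The allyl group stays on N9, and the methylene with its ether group stays on C3.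

All barriers here are electronic energies in the gas phase; the zero of both barriers is the separated molecules; no lower barrier is named where the two lie within 1.0 kcal/mol; both levels use one set of geometries, optimised at B3LYP-D3(BJ)/def2-SVP. At B3LYP-D3(BJ)/def2-SVP the calculation gives 10.1 kcal/mol for the ethoxy member and 9.2 kcal/mol for the trifluoromethoxy member; with 0.9 kcal/mol between the two, the barriers are too close to call. At ωB97M-V/def2-TZVP, the ethoxy member has a barrier of 17.3 kcal/mol and the trifluoromethoxy member one of 16.0 kcal/mol: the trifluoromethoxy member has the lower barrier, by 1.3 kcal/mol. Between B3LYP-D3(BJ)/def2-SVP and ωB97M-V/def2-TZVP the two barriers move by +7.2 kcal/mol (the ethoxy member) and +6.8 kcal/mol (the trifluoromethoxy member); with its sign, as the trifluoromethoxy member's barrier less the ethoxy member's, the gap reads -0.9 kcal/mol and then -1.3 kcal/mol: a move of 0.4 kcal/mol. Taking the counted pairs of the class together, 420 pairs of 327 reactions, a gap moves by 0.4 kcal/mol in the median where a barrier moves by 6.0 kcal/mol (sizes alone), and by 0.7 kcal/mol or less in eight pairs of ten; 226 of the pairs have a gap that is called at B3LYP-D3(BJ)/def2-SVP: at ωB97M-V/def2-TZVP the order is kept in 192 of these, turned round in 1 and too close to call in 33; this pair is among those counted. Where a further pair of the class comes in, the gap at ωB97M-V/def2-TZVP is usually found within 0.7 kcal/mol of the gap at B3LYP-D3(BJ)/def2-SVP; a barrier by itself moves by 6.0 kcal/mol in the median, at least twice as far as a gap (0.4 kcal/mol); what is counted is what the change of level does to a pair's gap, not the error of either level. Worked on this pair: a move of 0.4 kcal/mol, within the allowance of 0.7 kcal/mol; the order of the two is too close to call at B3LYP-D3(BJ)/def2-SVP and called at ωB97M-V/def2-TZVP, with the trifluoromethoxy member the lower.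

How often such an estimate holds was counted on some computed cases of the class; for further cases it may hold less often.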